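Here is the molecule you asked about: `[C@@H]1(N(C(=O)C[NH:7][C@@H:6]2[CH2:5][CH2:4][C@@H:3]([O:8]c3ncc(cc3)C#N)[CH2:1][CH2:2]2)[C@H](CC1)C#C)C#N`. Start at the ethynyl group. It sits on a five-membered ring whose far flank carries a nitrile, and the nitrogen of that ring bears a carbonyl. A methylene leads on from the carbonyl to N7, and N7 is bonded to C6. C6 belongs to a six-membered carbon ring, C6-C2-C1-C3-C4-C5, and this is the part you asked about. What happens here is a cyclohexane ring passing out of its chair. C2, C1, C4 and C5 are plain methylene carbons. Across the ring from C6, C3 holds O8, which links to a pyridine ring carrying its own nitrile. Both geometries and energies were taken from a neural network potential named OrbMol v2. The drawing leaves some things open. How do N7 and O8 stand on the starting ring? What shape does the ring reach at the end? How far does it pucker along the way? What energy does the path need? N7 on C6 is equatorial and O8 on C3 is equatorial in the starting chair. A chair stands at the start and a twist-boat at the end. The potential aims to copy ωB97M-V in def2-TZVPD. In the chair the total pucker of the ring is 0.58 Å, at the top of the barrier 0.57 Å, in the twist-boat 0.76 Å. The measure is gas-phase electronic energy, from the starting minimum. The path crosses a saddle point 10.8 kcal/mol above the start. The barrier is that of a single starting conformer. The end lies 5.4 kcal/mol above the start, and the twist-boat faces a barrier of 5.4 kcal/mol for the way back. This is the first leg of a ring inversion; the way on to the other chair was not computed.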